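`C[SiH:6](C)[O:1]/[CH:3]=[CH:4]\[CH:7]=[N:5]\c1ccccc1>>C[SiH:6](C)[N:5](c1ccccc1)/[CH:7]=[CH:4]\[CH:3]=[O:1]`

`C[SiH:6](C)[O:1]/[CH:3]=[CH:4]\[CH:7]=[N:5]\C(F)F>>C[SiH:6](C)[N:5](C(F)F)/[CH:7]=[CH:4]\[CH:3]=[O:1]`

Taken from left to right as drawn, each of the two reactions is a 1,5-shift of a silyl group from oxygen to nitrogen.

The phenyl member and the difluoromethyl member share the same backbone: a chain of three carbons, C3, C4 and C7, with O1 on C3 and N5 on C7, plus one silyl group carrying two methyl groups and a hydrogen on Si6. Reading the drawings as a bench chemist reads any scheme, the left-hand side of each reaction is a silyl ether at the oxygen end and an imine at the nitrogen end. The right-hand side of each has the silyl group on nitrogen and an aldehyde at the oxygen end. For both members, N5-Si6 forms and O1-Si6 breaks. In the chain, C3-O1 rises to a double bond, C7-C4 rises to a double bond, C4-C3 drops to a single bond, and N5-C7 drops to a single bond. The one group changed is the one on N5: a phenyl ring in the phenyl member, a difluoromethyl group in the difluoromethyl member. On the left-hand side it stands directly on N5, an atom whose bonds change. On the right-hand side it stands on that same atom, which now also carries Si6.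

A difference of 1.0 kcal/mol or less is too close to call; above that, the lower reaction energy is the more negative or less positive one; one definition serves both members: right-hand side less left-hand side, taken between the reactant and the product, each at its lowest located minimum; the same structures, optimised at B3LYP-D3(BJ)/def2-SVP, are used for both kinds of energy, and the harmonic frequencies come from that level; only the kind of energy changes; level and medium stay B3LYP-D3(BJ)/def2-SVP and the gas phase; each free energy is that of ideal gases at 1 atm and 298.15 K.

In electronic energy the reaction energy of the phenyl member is 1.7 kcal/mol and that of the difluoromethyl member 0.3 kcal/mol; the two differ by 1.4 kcal/mol, with the difluoromethyl member the lower.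

The reaction energies in free energy are 3.0 kcal/mol (the phenyl member) and 1.1 kcal/mol (the difluoromethyl member): a difference of 1.9 kcal/mol, and the difluoromethyl member lies lower.

The difference, the difluoromethyl member's reaction energy less the phenyl member's, is itself a reaction energy: that of a formal exchange, the difluoromethyl member's reaction run forwards and the phenyl member's run backwards.

The phenyl member's reaction energy shifts by +1.3 kcal/mol between electronic energy and free energy; the difluoromethyl member's shifts by +0.8 kcal/mol; with its sign, the difference is -1.4 kcal/mol before and -1.9 kcal/mol after the change, 0.5 kcal/mol apart.

For this class the count runs over 32 pairs, which draw on 35 reactions: signs aside, the median is 1.3 kcal/mol for a reaction energy's shift and 0.2 kcal/mol for a difference's change, and 0.6 kcal/mol bounds the change in eight pairs out of ten; ranking is possible in electronic energy for 20 pairs: in free energy the ranking comes out the same in 17, opposite in none, too close to call in 3; this pair was itself counted for the class.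

If a pair is a new one of this class, estimate the difference in free energy by the one in electronic energy; eight times out of ten the two lie within 0.6 kcal/mol; in 17 of the 20 ranked pairs the lower member stays the same; single reaction energies are shifted at least twice as much, 1.3 kcal/mol against 0.2 kcal/mol in the median; the 0.6 kcal/mol reflects how the differences scatter, not how accurate the harmonic treatment is.

This pair's own difference changes by 0.5 kcal/mol between the two settings, within the rule's 0.6 kcal/mol; the ranking is the same both times: the difluoromethyl member lies lower in electronic energy and in free energy.

How often such an estimate holds was counted on some computed cases of the class; for further cases it may hold less often.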